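`CC(=O)O[C:1]([CH:3]=[CH2:6])=[CH2:9].C[C:8](C)=[CH:7][N+](=O)[O-]`

The ring to watch has six atoms, C1, C3, C6, C8, C7 and C9, and the drawn step shows where each comes from: `CC(=O)O[C:1]([CH:3]=[CH2:6])=[CH2:9].C[C:8](C)=[CH:7][N+](=O)[O-]>>CC(=O)O[C:1]1=[CH:3][CH2:6][C:8](C)(C)[C@@H:7]([N+](=O)[O-])[CH2:9]1`. C9, C1, C3 and C6 are the four-carbon chain of `[CH2:6]=[CH:3][C:1](=[CH2:9])OC(C)=O`, with the acetoxy group on C1. C7 and C8 are the two alkene carbons of `C[C:8](C)=[CH:7][N+](=O)[O-]`, with the nitro group on C7 and two methyl groups on C8. Closing the ring takes two new bonds: C6-C8 forms and C9-C7 forms. C3-C1 rises to a double bond. C6-C3, C1-C9 and C8-C7 each drop to a single bond. The step drawn here, read from left to right, is a Diels-Alder reaction. The transition state here is exo, with the nitro group as the reference group.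

What to pin down for later: how high is this barrier, and what exactly does the number mean? From which starting point is it counted, and how far does it move from one level to another and from one medium to another?

Fix the convention before any energy: here the level is ωB97M-V/def2-TZVP//B3LYP-D3(BJ)/def2-SVP in the gas phase, energies are told in electronic energy and a barrier is measured from the separated molecules, save where something else is named. For this saddle point the calculation gives a barrier of 18.5 kcal/mol above the separated molecules, in electronic energy at ωB97M-V/def2-TZVP//B3LYP-D3(BJ)/def2-SVP in the gas phase. Note to self: the two partners also form a complex, and that minimum is a starting point of its own. The same saddle point then carries a barrier of 25.2 kcal/mol above the complex of the two partners, in electronic energy at ωB97M-V/def2-TZVP//B3LYP-D3(BJ)/def2-SVP in the gas phase. How far apart do the two zeros lie? Counted from the complex of the two partners the barrier in electronic energy at B3LYP-D3(BJ)/def2-SVP in the gas phase is 8.3 kcal/mol higher than counted from the separated molecules. One caution: in a basis of this size each partner borrows the other's basis functions once the two are close, which lowers the complex and the transition state by a few kcal/mol against the separated molecules (basis-set superposition).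

Now hold the geometries fixed and change the level. Side by side, the barrier in electronic energy above the separated molecules in the gas phase, always with the saddle point and the minima on both sides as optimised at B3LYP-D3(BJ)/def2-SVP, comes to 12.1 kcal/mol at B3LYP-D3(BJ)/def2-SVP, 24.0 kcal/mol at B3LYP/6-31G(d), 11.4 kcal/mol at B3LYP-D3(BJ)/6-31G(d), 16.3 kcal/mol at ωB97X-D/def2-SVP and 18.5 kcal/mol at ωB97M-V/def2-TZVP. Now the shifts, one at a time. With B3LYP-D3(BJ)/def2-SVP as the reference, B3LYP/6-31G(d)//B3LYP-D3(BJ)/def2-SVP gives a barrier, counted from the separated molecules, that is 11.9 kcal/mol higher, in electronic energy in the gas phase. Next, with B3LYP-D3(BJ)/def2-SVP as the reference, ωB97X-D/def2-SVP//B3LYP-D3(BJ)/def2-SVP gives a barrier, counted from the separated molecules, that is 4.2 kcal/mol higher, in electronic energy in the gas phase. Then, with B3LYP-D3(BJ)/def2-SVP as the reference, B3LYP-D3(BJ)/6-31G(d)//B3LYP-D3(BJ)/def2-SVP moves the barrier, counted from the separated molecules, by no more than 0.7 kcal/mol, in electronic energy in the gas phase: the two values count as about the same.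

Last come the continuum media, with one solvent taken at a time. For the first, the barrier, counted from the separated molecules, rises by 1.7 kcal/mol on the way from the gas phase into a conductor-like polarizable continuum model of acetonitrile, at B3LYP-D3(BJ)/def2-SVP, in electronic energy, and the barrier, counted from the separated molecules, rises by 1.5 kcal/mol on the way from the gas phase into the SMD (solvation model based on density) continuum model of acetonitrile, at B3LYP-D3(BJ)/def2-SVP, in electronic energy. For the second, the barrier, counted from the separated molecules, moves by 0.9 kcal/mol on the way from the gas phase into a conductor-like polarizable continuum model of toluene, at B3LYP-D3(BJ)/def2-SVP, in electronic energy: the two values count as about the same, and the barrier, counted from the separated molecules, rises by 1.3 kcal/mol on the way from the gas phase into the SMD (solvation model based on density) continuum model of toluene, at B3LYP-D3(BJ)/def2-SVP, in electronic energy.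

Where does the step lead? The drawn product has a ring of six atoms and keeps the acetoxy group on C1. The step has a reaction energy that comes to -39.2 kcal/mol between the minima at the two ends of the path, in electronic energy at B3LYP-D3(BJ)/def2-SVP in the gas phase. It also has a reaction energy that comes to -43.8 kcal/mol between the minima at the two ends of the path, in electronic energy at ωB97M-V/def2-TZVP//B3LYP-D3(BJ)/def2-SVP in the gas phase.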